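What does "the barrier" of this step really mean, when one saddle point can be quoted as so many different numbers?

Let us start with the bonds that have to be made and broken, labelled in the step itself: `CCOC(=O)[C@:3]1([N+:7](=[O:9])[O-:1])CCCC[CH2:6]1>>CCOC(=O)[C:3]1=[CH:6]CCCC1.[N:7](=[O:9])[OH:1]`. H6-O1 forms, while H6-C6 and C3-N7 break. H6 starts on the ring carbon C6 and ends on O1, and N7 parts from the ring carbon C3, which also carries the ester group. C6-C3 rises to a double bond, and the ring stays closed. The step drawn here, read from left to right, is a five-centre loss of nitrous acid from a nitroalkane.

Now we can put the open questions. How high does the saddle point stand? Does that height move when we change the kind of energy? What do other levels of theory make of the same geometries? What does a surrounding solvent do? And where does the step end up?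

The energies share one convention: unless something else is named, barriers are counted from the reactant at its lowest located minimum and given in electronic energy, in the gas phase, at ωB97M-V/def2-TZVP//B3LYP-D3(BJ)/def2-SVP. On that footing, this step carries a 46.3 kcal/mol barrier above the reactant at its lowest located minimum, in electronic energy at ωB97M-V/def2-TZVP//B3LYP-D3(BJ)/def2-SVP in the gas phase.

Let us walk through the kinds of energy, one at a time, starting from that bare electronic value. Zero-point energy is the vibrational energy that a molecule retains even in its lowest quantum state. With that term in place, the step has a 41.2 kcal/mol barrier above the reactant at its lowest located minimum, in electronic energy with zero-point energy at ωB97M-V/def2-TZVP//B3LYP-D3(BJ)/def2-SVP in the gas phase. Enthalpy is the next stop, with a 41.5 kcal/mol barrier above the reactant at its lowest located minimum, in enthalpy at ωB97M-V/def2-TZVP//B3LYP-D3(BJ)/def2-SVP in the gas phase. Free energy then brings a 41.0 kcal/mol barrier above the reactant at its lowest located minimum, in free energy (harmonic, 1 atm) at ωB97M-V/def2-TZVP//B3LYP-D3(BJ)/def2-SVP in the gas phase. A different treatment of the low modes brings a 40.9 kcal/mol barrier above the reactant at its lowest located minimum, in free energy (low modes after Grimme, 1 atm) at ωB97M-V/def2-TZVP//B3LYP-D3(BJ)/def2-SVP in the gas phase. Changing the standard state is the last move of this walk, and it gives a 41.0 kcal/mol barrier above the reactant at its lowest located minimum, in free energy (harmonic, 1 M) at ωB97M-V/def2-TZVP//B3LYP-D3(BJ)/def2-SVP in the gas phase. With both changes made, the step has a 40.9 kcal/mol barrier above the reactant at its lowest located minimum, in free energy (low modes after Grimme, 1 M) at ωB97M-V/def2-TZVP//B3LYP-D3(BJ)/def2-SVP in the gas phase.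

Next, hold the structures still and change only the method. With the saddle point and the minima on both sides kept as optimised at B3LYP-D3(BJ)/def2-SVP, the barrier in electronic energy above the reactant at its lowest located minimum in the gas phase comes to 41.5 kcal/mol at B3LYP-D3(BJ)/def2-SVP, 47.5 kcal/mol at M06-2X/6-311+G(d,p), 42.9 kcal/mol at PBE0-D3(BJ)/def2-TZVP, 47.7 kcal/mol at ωB97X-D/def2-SVP and 46.3 kcal/mol at ωB97M-V/def2-TZVP. Now take each one against the level that produced the geometries. First, from B3LYP-D3(BJ)/def2-SVP to M06-2X/6-311+G(d,p)//B3LYP-D3(BJ)/def2-SVP the barrier, counted from the reactant at its lowest located minimum, rises by 6.0 kcal/mol; both barriers are in electronic energy in the gas phase. Then, from B3LYP-D3(BJ)/def2-SVP to PBE0-D3(BJ)/def2-TZVP//B3LYP-D3(BJ)/def2-SVP the barrier, counted from the reactant at its lowest located minimum, rises by 1.4 kcal/mol; both barriers are in electronic energy in the gas phase. Finally, from B3LYP-D3(BJ)/def2-SVP to ωB97X-D/def2-SVP//B3LYP-D3(BJ)/def2-SVP the barrier, counted from the reactant at its lowest located minimum, rises by 6.2 kcal/mol; both barriers are in electronic energy in the gas phase.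

The last variation surrounds the molecule with a continuum: two solvents, each treated by two models. For the first solvent, at B3LYP-D3(BJ)/def2-SVP, in electronic energy, a conductor-like polarizable continuum model of acetonitrile in place of the gas phase moves the barrier, counted from the reactant at its lowest located minimum, by 0.2 kcal/mol: the two values count as about the same. With its second model, at B3LYP-D3(BJ)/def2-SVP, in electronic energy, the SMD (solvation model based on density) continuum model of acetonitrile in place of the gas phase moves the barrier, counted from the reactant at its lowest located minimum, by 0.1 kcal/mol: the two values count as about the same. For the other solvent, at B3LYP-D3(BJ)/def2-SVP, in electronic energy, a conductor-like polarizable continuum model of toluene in place of the gas phase moves the barrier, counted from the reactant at its lowest located minimum, by 0.1 kcal/mol: the two values count as about the same. With its second model, at B3LYP-D3(BJ)/def2-SVP, in electronic energy, the SMD (solvation model based on density) continuum model of toluene in place of the gas phase moves the barrier, counted from the reactant at its lowest located minimum, by 0.1 kcal/mol: the two values count as about the same.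

That leaves the question of where the step leads. The path has an 11.2 kcal/mol reaction energy between the minima at the two ends of the path, in electronic energy at B3LYP-D3(BJ)/def2-SVP in the gas phase. It also has an 8.5 kcal/mol reaction energy between the minima at the two ends of the path, in electronic energy at ωB97M-V/def2-TZVP//B3LYP-D3(BJ)/def2-SVP in the gas phase.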